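Which groups sit on or next to the reacting atoms in `CS[C:2](=[S:7])[O:3][C@@:5]1(c2ccc(C#N)cc2)CC[CH2:6]1>>CS[C:2]([SH:7])=[O:3].N#Cc1ccc([C:5]2=[CH:6]CC2)cc1`? The reactant `CS[C:2](=[S:7])[O:3][C:5]1(c2ccc(C#N)cc2)CC[CH2:6]1` is a xanthate ester. C2 is the thiocarbonyl carbon: it carries the sulfur S7 by a double bond, a methylthio group, and O3, and O3 links it to C5. C5 belongs to a cyclobutane ring and bears a para-cyanophenyl group. C6 is the ring methylene next to C5, and H6 is one of its two hydrogens.

The step drawn here, read from left to right, is a Chugaev elimination.

What stands on the product side? There are two molecules. One is `CS[C:2](=[O:3])[SH:7]`, a dithiocarbonate in which O3 is now the carbonyl oxygen on C2 and S7 is a thiol sulfur carrying the former H6. The other is `N#Cc1ccc([C:5]2=[CH:6]CC2)cc1`, a cyclobutene whose alkene carbon C5 bears the para-cyanophenyl group and whose other alkene carbon is C6.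

Which bonds are new and which are gone? The one new bond is H6-S7, which forms. H6-C6 breaks, and C5-O3 breaks. Of the bonds that stay, C6-C5 rises to a double bond, O3-C2 rises to a double bond, and C2-S7 drops to a single bond.

What shape do the reacting atoms take at the transition state? H6, S7, C2, O3, C5 and C6 form a ring of six atoms.

The class is one in which one molecule becomes two; energies, geometries and harmonic frequencies alike come from B3LYP-D3(BJ)/def2-SVP, gas phase; both reaction energies are taken between the separate, relaxed molecules of the two sides, the reactant side's energy being taken off the product side's. In electronic energy the reaction energy is 12.2 kcal/mol, with zero-point energy 7.8 kcal/mol: this step's correction comes to -4.4 kcal/mol. Every vibration keeps some energy even at absolute zero, its zero-point energy; where one molecule splits, some of its vibrations turn into translation and rotation of the two parts, which takes from the product side's zero-point energy. Leaving the class aside and counting all 8,144 computed steps in which one molecule becomes two, none larger than 24 non-hydrogen atoms, the corrections have their median at -3.8 kcal/mol; -5.0 kcal/mol to -2.4 kcal/mol holds four in five; where no class is known, take 3.8 kcal/mol off the electronic reaction energy and keep a margin of 1.4 kcal/mol. For the 152 steps counted in this class alone the correction has a median of -5.0 kcal/mol and spans -5.5 kcal/mol to -4.5 kcal/mol in four cases of five; this step lies over that range. The finer rule puts the reaction energy with zero-point energy of a further step of the class at its electronic reaction energy less 5.0 kcal/mol, margin 0.5 kcal/mol (how far that range reaches from its median); the margins told here describe the correction's spread, not the reaction energy's accuracy. On this step, by the count of molecules alone, 12.2 kcal/mol less 3.8 kcal/mol gives 8.4 kcal/mol, 0.6 kcal/mol from the computed 7.8 kcal/mol: inside the count's margin of 1.4 kcal/mol. With the class's median instead, 12.2 kcal/mol less 5.0 kcal/mol makes 7.2 kcal/mol, 0.6 kcal/mol away from the computed 7.8 kcal/mol, outside the class's margin of 0.5 kcal/mol; the two estimates are equally close.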